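A: Start with what is drawn: `COC(OC)[C:2]#[N+:5][N-:8][C:3](C1CC1)=[O:1]`. C2 carries a carbon with two methoxy groups and a hydrogen, and C2 is triple-bonded to N5. N5 bears the formal positive charge, and N8, next to it, bears the formal negative charge. N8 is joined to C3, and C3 carries a cyclopropyl ring and a double bond to O1.

B: That makes C2 and O1 the two ends of the chain. What stands on the other side of the arrow?

A: `COC(OC)[c:2]1[n:5][n:8][c:3](C2CC2)[o:1]1`. The formal charges are gone. The product holds a five-membered ring with two nitrogens, two carbons and one oxygen. Going round it, the atoms are O1, C2, N5, N8 and C3. C2-O1 is the new bond, and it closes the ring.

B: Name the step.

A: The step drawn here, read from left to right, is a ring closure of an N-acyl nitrile imine to a 1,3,4-oxadiazole.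

B: Which other bonds belong on the watch list?

A: C2-N5 is drawn as a triple bond on the left, C3-O1 as a double bond and N8-C3 as a single bond. On the right, all three are ring bonds. The cyclopropyl ring and the carbon with the two methoxy groups are drawn alike on both sides. For the numbers to come, here the level is B3LYP-D3(BJ)/def2-SVP in the gas phase, energies are told in electronic energy and a barrier is measured from the minimum at the reactant end of the path, save where something else is named. The bond orders are of Wiberg's kind, in the IAO basis and the charges are IAO charges.

B: Where does the transition state lie?

A: 26% of the stretch of the path in which the bonds change lies before the transition state.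

B: Now look at C2 and O1 close to that place. How far apart do they stand?

A: Once 25% of the stretch of the path in which the bonds change lies behind, the electronic energy at B3LYP-D3(BJ)/def2-SVP in the gas phase has come to 7.2 kcal/mol above the minimum at the reactant end of the path; C2-O1 measures 2.33 Å (bond order 0.21).

B: How high is the barrier?

A: The climb comes out as a 7.2 kcal/mol barrier at B3LYP-D3(BJ)/def2-SVP in the gas phase, in electronic energy, above the minimum at the reactant end of the path. Beside it stands a 5.3 kcal/mol barrier at ωB97M-V/def2-TZVP//B3LYP-D3(BJ)/def2-SVP in the gas phase, in electronic energy, above the minimum at the reactant end of the path.

B: Is that transition state early or late?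

A: Early or late is judged here by the bond order: the forming bond has come 16% of its way at the transition state (early under 40%, late over 60%), which makes it early; the place on the way, in per cent of the stretch, is a second measure. The path runs in one stage.

B: And C2-O1 further along the path, what does it reach?

A: Once 77% of the stretch of the path in which the bonds change lies behind, the electronic energy at B3LYP-D3(BJ)/def2-SVP in the gas phase has come to 7.5 kcal/mol below the minimum at the reactant end of the path; C2-O1 measures 1.70 Å (bond order 0.78). From the point at 77% of that stretch the energy has 24.8 kcal/mol yet to fall to the minimum at the product end of the path. Across the step the calculation gives a reaction energy of -32.3 kcal/mol at B3LYP-D3(BJ)/def2-SVP in the gas phase, in electronic energy, between the minima at the two ends of the path. With the geometries unchanged, a better level, ωB97M-V/def2-TZVP, gives this step a reaction energy of -41.1 kcal/mol.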